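`C=[C:2](C)[NH2:7].C/[N:8]=[CH:9]/C`

We begin with a ring of four atoms on the board: C2, N7, C9 and N8. The reaction that passes through this ring is `C=[C:2](C)[NH2:7].C/[N:8]=[CH:9]/C>>C=[C:2](C)[N:8](C)[CH:9](C)[NH2:7]`. Let us read the two sides slowly. On the left stand two neutral molecules. In one, C2 carries a methylene group through a double bond, a methyl group, and the amino nitrogen N7. In the other, N8 is double-bonded to C9; N8 bears a methyl group, and C9 bears a methyl group and one hydrogen. On the right stands one neutral molecule. C2 keeps its methylene and methyl groups, and its third neighbour is now N8. N8 keeps its methyl group and is singly bonded to C9. C9 now carries N7 as an amino group. N7 has two hydrogens on both sides of the arrow, and C9 has one, so hydrogen stays where it is drawn.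

Each side of the ring carries a change. C9-N7 is a new bond, N8-C2 is a new bond, C2-N7 breaks, and C9-N8 drops to a single bond.

Now for our terms. What follows is electronic energy at B3LYP-D3(BJ)/def2-SVP in the gas phase wherever nothing else is named, with each barrier counted from the complex of the two partners. Charges are IAO charges and bond orders are Wiberg bond orders in the IAO basis.

Three bonds go on the watch list: C9-N7, N8-C2 and C2-N7. We stand on the climb with these three in view. At 26% of the stretch of the path in which the bonds change the electronic energy at B3LYP-D3(BJ)/def2-SVP in the gas phase is 49.4 kcal/mol above the complex of the two partners, with C9-N7 at 1.82 Å (bond order 0.41), N8-C2 at 2.26 Å (0.10), C2-N7 at 1.48 Å (0.96).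

Where does the transition state lie? The transition state comes at 53% of the stretch of the path in which the bonds change, and judged by how far the bond changes have come, the transition state is central. The path runs in one stage.

How high is that point? The calculation puts it at a 61.6 kcal/mol barrier in electronic energy above the complex of the two partners at B3LYP-D3(BJ)/def2-SVP in the gas phase. Beside that stands a 60.7 kcal/mol barrier in electronic energy above the complex of the two partners at ωB97M-V/def2-TZVP//B3LYP-D3(BJ)/def2-SVP in the gas phase.

Do the bonds change together or one after the other? Along the path N8-C2 lags behind C9-N7, and along the path C9-N7 changes before C2-N7.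

Now we read the ring again at C2 and N7, the atoms of the bond that breaks. At 99% of the stretch of the path in which the bonds change the electronic energy at B3LYP-D3(BJ)/def2-SVP in the gas phase is 18.2 kcal/mol above the complex of the two partners, with C9-N7 at 1.45 Å (bond order 1.02), N8-C2 at 1.46 Å (1.00), C2-N7 at 2.21 Å (0.07). At 99% of that stretch the path is not yet at its end: the energy there lies 23.0 kcal/mol above the minimum at the product end of the path. The calculation gives a reaction energy of -4.8 kcal/mol in electronic energy between the minima at the two ends of the path at B3LYP-D3(BJ)/def2-SVP in the gas phase.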